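`FC(F)[C:4]1=[CH:6][C:7](=[O:10])[C:3](=[O:5])[O:2]1>>FC(F)[C:4]([CH:6]=[C:7]=[O:10])=[O:2].[C-:3]#[O+:5]`

`c1coc([C:4]2=[CH:6][C:7](=[O:10])[C:3](=[O:5])[O:2]2)n1>>c1coc([C:4]([CH:6]=[C:7]=[O:10])=[O:2])n1.[C-:3]#[O+:5]`

As drawn, from left to right, either reaction is a loss of carbon monoxide from a furan-2,3-dione to an alpha-oxoketene.

Same in both the difluoromethyl member and the oxazol-2-yl member: a five-membered ring of four carbons and one oxygen, holding two neighbouring carbonyl groups and one double bond. By labels, the ring runs O2, C3, C7, C6, C4 and back to O2. C3 carries O5, C7 carries O10, C6 carries one hydrogen, and the ring double bond is C6-C4. O2 is bonded to C3 and C4, so C3 is the carbonyl carbon of a cyclic ester and C7 is a ketone carbon.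

Two bonds break, O2-C3 and C3-C7, and no new bond forms between separate atoms. C3 and O5 leave the ring as carbon monoxide. O2-C4 rises to a double bond, C7-C6 rises to a double bond, C3-O5 rises to a triple bond, and C6-C4 drops to a single bond. The other product is an open chain: O2 is now the ketone oxygen on C4, and C6 links C4 to the ketene unit of C7 and O10.

The one changed group sits on C4. The difluoromethyl member has a carbon bearing two fluorines and one hydrogen there; the oxazol-2-yl member has an oxazole ring, bonded through the carbon between its oxygen and nitrogen. C4 is an end of neither breaking bond, and it is directly bonded to O2, an end of O2-C3. The group stays on C4 in the open-chain product.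

Both media use one set of geometries, optimised in the gas phase; two barriers that lie 1.0 kcal/mol or less apart count as too close to call; both members' barriers are counted from the reactant at its lowest located minimum; electronic energy and the level B3LYP-D3(BJ)/def2-SVP apply to every barrier here. In the gas phase the barrier is 23.9 kcal/mol for the difluoromethyl member and 25.4 kcal/mol for the oxazol-2-yl member: the two lie 1.5 kcal/mol apart, and the difluoromethyl member has the lower barrier. In a conductor-like polarizable continuum model of acetonitrile, the difluoromethyl member has a barrier of 26.8 kcal/mol and the oxazol-2-yl member one of 28.5 kcal/mol, a gap of 1.7 kcal/mol with the difluoromethyl member as the lower. With the change of medium the difluoromethyl member's barrier moves by +2.9 kcal/mol and the oxazol-2-yl member's by +3.1 kcal/mol; the gap between the two, counted as the oxazol-2-yl member's barrier less the difluoromethyl member's, changes from +1.5 kcal/mol to +1.7 kcal/mol, by 0.2 kcal/mol. Among 345 counted pairs that 238 reactions of the class form, by size, the median move is 3.0 kcal/mol for a barrier and 0.4 kcal/mol for a gap, and eight gaps of ten move by 0.9 kcal/mol or less; of the 196 pairs whose gap is called in the gas phase, the order in the conductor-like model of acetonitrile is the same in 183, the reverse in none and too close to call in 13; the count takes in this pair too. When a further pair of the class is taken up, carry the gap over from the gas phase to the conductor-like model of acetonitrile unchanged and allow 0.9 kcal/mol, which covers eight cases of ten; a barrier by itself moves by 3.0 kcal/mol in the median, at least twice as far as a gap (0.4 kcal/mol); these numbers leave aside how near the continuum model comes to the truth. With 0.2 kcal/mol, the move of this pair's gap lies within the allowance of 0.9 kcal/mol; the order of the two holds, with the difluoromethyl member the lower in the gas phase as in the conductor-like model of acetonitrile.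

How often such an estimate holds was counted on some computed cases of the class; for further cases it may hold less often.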